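Look at what surrounds the reacting atoms in `Oc1c(OC[CH:9]=[CH2:1])[c:8]c(cc1Br)/C=C1\SC(=NC1=O)c1ccc(C)cc1>>C1Oc2c(O)c(cc([c:8]2[CH2:1][CH:9]1)/C=C1/C(N=C(S1)c1ccc(C)cc1)=O)Br`. C8 is a ring carbon that carries no hydrogen, and it is drawn as the radical centre. What are its neighbours? On one side stands the ring carbon with the allyloxy group. On the other stands the ring carbon with the side chain, which runs through a carbon-carbon double bond to the five-membered ring holding sulfur. Beyond those two positions you find the hydroxyl group and the bromine. In the allyl group, C1 is the terminal methylene and C9 is the inner alkene carbon, joined through a methylene group to the ether oxygen. Read left to right, the step is a six-membered ring closure by an aryl radical on an allyl group.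

What has to change? C1-C8 forms as a new bond. C1-C9 becomes single, and in the product C9 is drawn as the radical centre.

How far apart are C1 and C8 in the transition structure, and how long is C1-C9 there? You find a C1-C8 distance of 2.29 Å at the transition state, beside C1-C9 of length 1.35 Å in the transition structure. Now set that picture against the two sides of the step. The reactant has C1-C9 at 1.32 Å at the start of the path. The product has C1-C8 of length 1.51 Å in the path's last minimum, along with a C1-C9 separation of 1.49 Å at the path's product end.

Now to the energies: the measure is gas-phase electronic energy, from the path's first minimum. OrbMol v2 (a neural network potential) supplied both geometries and energies. How high is the climb? The computation yields a 9.2 kcal/mol barrier. And where does the step finish? It comes out with a reaction energy of -33.1 kcal/mol, from start to end of the path. The path was followed from one starting conformer. The potential was fitted to ωB97M-V in def2-TZVPD.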